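`O[c:4]1[nH][cH:7][cH:9][cH:8]1`

Which bonds have to be made, and which have to change their order, among C4, C7, C8 and C9 in `O[c:4]1[nH][cH:7][cH:9][cH:8]1>>O[C@:4]12N[C@H:7]1[CH:9]=[CH:8]2`? A class here gathers steps in which the same bonds change; in this step a carbon-carbon bond forms, an aromatic carbon-carbon bond becomes a double bond, two aromatic carbon-carbon bonds become single bonds and two aromatic carbon-nitrogen bonds become single bonds; its fellow members are steps that start from one molecule, from two public data sets, recomputed here. Of a structure only the changing bonds, and which of them have an atom in common, decide on membership; 9 non-hydrogen atoms is the largest member's size.

What is the starting molecule? It is a pyrrole, a five-membered ring of one nitrogen and four carbons, and the nitrogen carries a hydrogen. C4 is bonded to that nitrogen and bears the hydroxyl group. C7 is the other carbon bonded to the nitrogen. C8 is bonded to C4, C9 is bonded to C7, and C8 and C9 are bonded to each other. Each of C7, C8 and C9 carries one hydrogen.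

Where does the new bond go? C4 and C7 share the nitrogen as a neighbour and have no bond between them in the reactant. C4-C7 forms, and it is the one new bond of the step.

What becomes of the carbon bonds of the old ring? C4-C8 drops to a single bond. C7-C9 drops to a single bond. C8-C9 rises to a double bond.

What does the product hold? The new bond is shared by two fused rings: a three-membered ring of C4, C7 and the nitrogen, and a four-membered ring of C4, C7, C9 and C8 that holds the double bond. C4 now bears the hydroxyl group, the nitrogen, C7 and C8.

B3LYP-D3(BJ)/def2-SVP, gas phase, for energies, geometries and harmonic frequencies alike; in this class one molecule passes through the saddle point, and both barriers count from the minimum at the reactant end of the path. Zero-point energy is what a molecule's vibrations keep at absolute zero; a barrier takes in its change from starting point to saddle point. This step's barrier: 99.9 kcal/mol in electronic energy, 97.1 kcal/mol with zero-point energy; the correction is -2.8 kcal/mol. Counted over 58 of the class's steps, the correction has a median of -2.4 kcal/mol; the middle four fifths reach from -2.9 kcal/mol to -1.6 kcal/mol; the step told here lies inside that range. To estimate a further step of this class, take 2.4 kcal/mol off its electronic barrier and expect to be within 0.8 kcal/mol, as for at least four in five counted steps. On this step the rule predicts 97.5 kcal/mol, the calculation finds 97.1 kcal/mol, 0.4 kcal/mol away, inside the margin.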